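`COC(=O)[C:1](C(C)=O)=[N+:6]=[N-:2].COC(=O)C[C:9]#[CH:4]`

The ring of atoms in which the bonds change has five members at the saddle point of this step, C1, N6, N2, C9 and C4, and the step as drawn is `COC(=O)[C:1](C(C)=O)=[N+:6]=[N-:2].COC(=O)C[C:9]#[CH:4]>>COC(=O)C[C:9]1=[CH:4][C@@:1](C(C)=O)(C(=O)OC)[N:6]=[N:2]1`. In the diazo molecule, C1 carries an ester group and an acetyl group and is joined to N6, which in turn is joined to the terminal N2. In the alkyne, C4 bears the terminal hydrogen, while C9 carries a methylene group leading to a second ester group. Two bonds form, C1-C4 and N2-C9. C1-N6 drops to a single bond, and C4-C9, drawn triple in the alkyne, is drawn double in the product. The drawn product therefore holds a ring of five atoms, and C1 keeps both of its carbonyl substituents.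

As drawn, from left to right, this step is a 1,3-dipolar cycloaddition of a diazo compound to an alkyne.

The saddle point and the minima on both sides were optimised at B3LYP-D3(BJ)/def2-SVP, and every other level treated here is a single point on those structures. How high is the barrier at the level of the geometry? Which way does each other level shift that number, and by how much? What is the barrier at each level, and what is the reaction energy? For all that comes now, energies are given in electronic energy at B3LYP-D3(BJ)/def2-SVP in the gas phase and a barrier is counted from the separated molecules, unless something else is named.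

Begin with a level that keeps the basis set: going from B3LYP-D3(BJ)/def2-SVP to B3LYP/def2-SVP//B3LYP-D3(BJ)/def2-SVP, in electronic energy in the gas phase, raises the barrier, counted from the separated molecules, by 9.3 kcal/mol. With the basis set changed, going from B3LYP-D3(BJ)/def2-SVP to B3LYP-D3(BJ)/def2-TZVP//B3LYP-D3(BJ)/def2-SVP, in electronic energy in the gas phase, raises the barrier, counted from the separated molecules, by 4.3 kcal/mol. A second functional enters on the original basis set, and here going from B3LYP-D3(BJ)/def2-SVP to PBE0-D3(BJ)/def2-SVP//B3LYP-D3(BJ)/def2-SVP, in electronic energy in the gas phase, moves the barrier, counted from the separated molecules, by 0.6 kcal/mol: the two values count as about the same. Its partner on the other basis set comes next: going from B3LYP-D3(BJ)/def2-SVP to PBE0-D3(BJ)/def2-TZVP//B3LYP-D3(BJ)/def2-SVP, in electronic energy in the gas phase, raises the barrier, counted from the separated molecules, by 2.9 kcal/mol. For the remaining level, going from B3LYP-D3(BJ)/def2-SVP to ωB97X-D/def2-TZVP//B3LYP-D3(BJ)/def2-SVP, in electronic energy in the gas phase, raises the barrier, counted from the separated molecules, by 8.8 kcal/mol.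

For the barriers themselves, in the same order of levels, one set of structures, the saddle point and the minima on both sides as optimised at B3LYP-D3(BJ)/def2-SVP, gives a barrier in electronic energy above the separated molecules in the gas phase of 16.7 kcal/mol at B3LYP-D3(BJ)/def2-SVP, 26.0 kcal/mol at B3LYP/def2-SVP, 21.0 kcal/mol at B3LYP-D3(BJ)/def2-TZVP, 16.1 kcal/mol at PBE0-D3(BJ)/def2-SVP, 19.6 kcal/mol at PBE0-D3(BJ)/def2-TZVP and 25.5 kcal/mol at ωB97X-D/def2-TZVP.

The reaction energies remain, taken in that same order. The drawn step has a -40.7 kcal/mol reaction energy at B3LYP-D3(BJ)/def2-SVP in the gas phase, in electronic energy, between the separate, relaxed molecules of the two sides. With the basis set kept, the next entry is a -33.2 kcal/mol reaction energy at B3LYP/def2-SVP//B3LYP-D3(BJ)/def2-SVP in the gas phase, in electronic energy, between the separate, relaxed molecules of the two sides. The change of basis set brings a -33.7 kcal/mol reaction energy at B3LYP-D3(BJ)/def2-TZVP//B3LYP-D3(BJ)/def2-SVP in the gas phase, in electronic energy, between the separate, relaxed molecules of the two sides. The second functional enters with a -48.8 kcal/mol reaction energy at PBE0-D3(BJ)/def2-SVP//B3LYP-D3(BJ)/def2-SVP in the gas phase, in electronic energy, between the separate, relaxed molecules of the two sides. Its partner on the other basis set gives a -43.6 kcal/mol reaction energy at PBE0-D3(BJ)/def2-TZVP//B3LYP-D3(BJ)/def2-SVP in the gas phase, in electronic energy, between the separate, relaxed molecules of the two sides. The remaining level closes the series with a -39.4 kcal/mol reaction energy at ωB97X-D/def2-TZVP//B3LYP-D3(BJ)/def2-SVP in the gas phase, in electronic energy, between the separate, relaxed molecules of the two sides.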